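Which bonds change here? Read them off this step: `[CoH:5]<-1(<-[P:6](C)(c2ccccc2)C)(<-[C-:3]#[O+])(<-[CH:2](COc2ccc([C@@H](NC[C@@H]3[C@H]([C@@H](O)CN3)O)CO)cc2)=[CH2:1]1)<-[C-]#[O+]>>[Co:5](<-[C-]#[O+])(<-[C-:3]#[O+])(<-[P:6](C)(c1ccccc1)C)[CH2:1][CH2:2]COc1ccc(cc1)[C@H](CO)NC[C@@H]1[C@@H](O)[C@@H](O)CN1`

C2-H5 forms while Co5-H5 and Co5-C2 turn into an agostic contact. What happens here is a hydride shift from cobalt to the inner carbon of a bound alkene. What sits on the metal? Alongside H5 and the side-on alkene C1-C2, in the starting complex Co5 bears dimethylphenylphosphine and two carbon monoxide ligands. The aryl ether arm on C2 ends in a dihydroxypyrrolidine. Coordinates and energies were computed with a neural network potential, OrbMol v2; OrbMol v2 was fitted to ωB97M-V/def2-TZVPD, and a small network trained at that level on like steps corrected geometries and energies alike. All three points were treated as singlets.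

The forecaster had the drawing, the kind of step, the method and a note on the starting form, but no number. The forecaster noted that the metal started saturated and judged that the new carbon-hydrogen bond and the metal-carbon bond at C1 would only partly repay the lost alkene donation. It reasoned that hydrogen migrates readily, its spherical orbital bonding in many directions at once, and it took the migration itself to be easy. It placed the main cost in the turn of the alkene into the plane of the metal-hydrogen bond, which gives up some back-donation already weakened by the carbon monoxides. It expected the electron-rich phosphine beside H5 to strengthen that back-donation a little and to make the hydride slightly more hydridic, and it judged that the aryloxymethyl arm lay far enough out to add only modest strain. It reasoned that a weak agostic contact or a contact from the ether oxygen, together with relaxation at the unsaturated metal, would make the step mildly downhill. It pictured an early to middling saddle point with H5 bridging, Co5-H5 stretched only modestly and C2-H5 still long.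

What did the calculation find? Counting starts at the starting form, with gas-phase electronic energy. The starting form faces a climb of 9.3 kcal/mol to the saddle point. One initial conformer stands behind the barrier. The second minimum sits 2.3 kcal/mol above the first, which leaves a barrier that comes to 7.0 kcal/mol for the way back. Zero-point energy is missing from the electronic energies, while a hydrogen moves in this step.

What does the hydrogen do on its way over? Before the step Co5-H5 is 1.47 Å, at the transition state 1.49 Å, after the step 1.73 Å, and at the transition state C2-H5 is 1.66 Å, after the step 1.17 Å. At the saddle point Co5-C2 is 2.11 Å; it is 2.05 Å before the step and 2.19 Å after the step. Before the step C2-C1 is 1.40 Å, at the saddle point 1.40 Å, after the step 1.50 Å, and Co5-C1 moves from 2.06 Å at the saddle to 1.95 Å after the step. Co5-C3 runs from 1.80 Å through 1.76 Å at the transition state to 1.74 Å. The angle C1-Co5-H5 is 88° in the transition structure, and the angle Co5-H5-C2 is 84° at the transition state. At the start the alkene lies across the line from Co5 to H5, and at the saddle point it is still partly turned. On Co5, P6 starts beside H5, and at the end it still stands beside H5. At the end H5 and C2 are held by Co5 in an agostic contact that is not drawn. Forms with the ligands rearranged were not computed, and no other reactive group of the molecule was tested. The earlier and later steps of the cycle were not calculated.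

How did the forecast fare? The forecast of 11.0 kcal/mol for the barrier was 1.7 kcal/mol too high, and the guess of -5.0 kcal/mol for end minus start ended up 7.3 kcal/mol too low. The forecast of 1.70 Å for C2-H5 at the saddle point lay 0.04 Å too long, and the forecast of 1.53 Å for Co5-H5 at the saddle lay 0.04 Å too long. Which carbon ends on cobalt was set by the drawing and not found by the calculation.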